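Bonds to make and break in `FC(F)(F)c1ccc(/[C:7]([CH3:9])=[CH:6]/[CH:4]=[O:3])cc1>>FC(F)(F)c1ccc([C:7](=[CH2:9])/[CH:6]=[CH:4]\[OH:3])cc1`: H9-O3 has to form and H9-C9 has to break. As drawn, from left to right, this step is a [1,5] sigmatropic shift of hydrogen from a methyl group, cis to the carbonyl group, to the oxygen of an enone or enal, giving a dienol.

The reactant is an enal, one neutral molecule, and the product is an isomer of it. O3 is the carbonyl oxygen, double-bonded to C4 and bearing no hydrogen. C4 carries one hydrogen and is joined to C6. C6 also carries one hydrogen and is double-bonded to C7. C7 has no hydrogen of its own: its three neighbours are C6, the methyl carbon C9 and a benzene ring, and that ring bears the trifluoromethyl group para to C7. C9 carries three hydrogens, and H9 is one of them. C9, C7, C6, C4 and O3 make one unbroken chain, with C9 at one end and O3 at the other, and the two bonds to H9 are the drawn changes at those two ends. Along the chain, C9-C7 rises to a double bond, C7-C6 drops to a single bond, C6-C4 rises to a double bond and C4-O3 drops to a single bond. New in the dienol are a hydroxyl group at O3, holding H9, and a methylene end at C9 with two hydrogens. As drawn, O3 and C7 stand cis across the new C6-C4 double bond.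

In this class one molecule passes through the saddle point; level, geometries and harmonic frequencies: B3LYP-D3(BJ)/def2-SVP; an ideal gas, 298.15 K, 1 atm; barriers count from the reactant at its lowest located minimum. A Gibbs free energy of activation adds to the electronic barrier the changes in zero-point energy, thermal enthalpy and, times minus the temperature, entropy. This step has an electronic barrier of 26.3 kcal/mol; in free energy it stands at 24.9 kcal/mol: a correction of -1.4 kcal/mol. Four in five of 225 counted steps of the class show a correction from -2.0 kcal/mol to -1.2 kcal/mol, median -1.6 kcal/mol; this step's correction lies inside that range. The electronic barrier of a further step, lowered by 1.6 kcal/mol, estimates the barrier in free energy; the margin, 0.4 kcal/mol, was enough for at least four in five counted steps. What the median correction gives here, 24.7 kcal/mol, misses the computed 24.9 kcal/mol by 0.2 kcal/mol: inside the margin.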